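`C[C:9](=O)[N:4](C)/[C:3](C)=[N:5]/c1ccccc1Cl`

An acetyl group and a methyl group on N4, a methyl group on C3 and a chlorinated phenyl ring on N5 are the substituents around the reacting atoms of `C[C:9](=O)[N:4](C)/[C:3](C)=[N:5]/c1ccccc1Cl>>C[C:9](=O)[N:5](c1ccccc1Cl)/[C:3](C)=[N:4]/C`. The step drawn here, read from left to right, is a 1,3-shift of an acyl group between the two nitrogens of an amidine. The reactant is an amidine whose two nitrogens are drawn differently. N4 has three single bonds: to the acetyl carbon C9, to its methyl group and to C3. C9 bears a methyl group and a carbonyl oxygen, so C9-N4 is an amide bond. C3, the amidine carbon, bears a methyl group, is singly bonded to N4 and is doubly bonded to N5. N5 is an imine nitrogen with two neighbours: C3 and the ipso carbon of the phenyl ring. That ring carries one chlorine, on a carbon ortho to N5, and has no other substituent. In the reactant, N5 bears no acyl group and N4 bears no ring. The chain of four atoms C9, N4, C3 and N5 holds every bond that changes, with the acyl carbon at one end and its new partner at the other. At C9, the bond C9-N5 forms and the bond C9-N4 breaks, and the acetyl group stays intact as it passes between the nitrogens. In the amidine unit, N4-C3 rises to a double bond and C3-N5 drops to a single bond. The product, `C/[N:4]=[C:3](\C)[N:5]([C:9](C)=O)c1ccccc1Cl`, is an isomer of the reactant in which N5 now bears the acetyl group, the chlorinated ring and C3, and N4 bears its methyl group and a double bond to C3. On geometries from B3LYP-D3(BJ)/def2-SVP throughout: electronic energies in the gas phase, with barriers from the reactant at its lowest located minimum. Between M06-2X/def2-TZVP and ωB97M-V/def2-TZVP this step's barrier moves by -1.6 kcal/mol: from 33.6 kcal/mol to 32.0 kcal/mol. Among the 51 steps of its class computed alike the median move is -1.7 kcal/mol; between -2.0 kcal/mol and -1.3 kcal/mol lie eight of ten: this step lies inside that span. For a next step of this class computed alike: add the class's median to the barrier at M06-2X/def2-TZVP and allow for 0.4 kcal/mol: in eight of ten or more of these steps the sum lay that near the barrier at ωB97M-V/def2-TZVP. This step's own sum, 31.9 kcal/mol, misses its barrier at ωB97M-V/def2-TZVP by 0.1 kcal/mol: within the allowance; with nothing added the two barriers lie 1.6 kcal/mol apart; this step is one of the 51 steps counted.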